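Notes to self on what "the barrier" means for this cycloaddition. Start from the drawings. The diene `CO[C:3]1=[CH:8][CH:5]=[CH:9]C1` is a five-membered ring with a methoxy group on C3; C8, C5 and C9 carry hydrogen only, and a ring methylene links C9 back to C3. The alkene partner `O=C/[CH:6]=[CH:7]/Cl` has the aldehyde group on C6 and chlorine on C7. Two bonds form, C3-C7 and C9-C6. C3-C8, C5-C9 and C7-C6 each drop to a single bond, and C8-C5 rises to a double bond. The reacting atoms close a ring of six atoms at the transition state, which is exo with the diene s-cis. The product is `CO[C@]12C=C[C@H](C1)[C@H](C=O)[C@H]2Cl`.

Questions: how high is the saddle point, and how does that number change with the kind of energy and with the level used?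

Convention for these notes: what follows is electronic energy at ωB97M-V/def2-TZVP on geometries from B3LYP-D3(BJ)/def2-SVP in the gas phase wherever nothing else is named, with each barrier counted from the separated molecules. On that footing the calculation gives a 15.1 kcal/mol barrier in electronic energy above the separated molecules at ωB97M-V/def2-TZVP//B3LYP-D3(BJ)/def2-SVP in the gas phase.

Now the kinds of energy, one at a time. With vibrations in their ground state counted, the step has a 16.9 kcal/mol barrier in electronic energy with zero-point energy above the separated molecules at ωB97M-V/def2-TZVP//B3LYP-D3(BJ)/def2-SVP in the gas phase. The enthalpy of activation is the enthalpy of the saddle point minus that of the starting molecules, thermal terms included. For this step it is a 16.1 kcal/mol barrier in enthalpy above the separated molecules at ωB97M-V/def2-TZVP//B3LYP-D3(BJ)/def2-SVP in the gas phase. As a shift, going from electronic energy to enthalpy at B3LYP-D3(BJ)/def2-SVP in the gas phase moves the barrier, counted from the separated molecules, by 1.0 kcal/mol, which counts as about the same. The free energy comes next, where going from electronic energy to free energy (harmonic, 1 atm) at B3LYP-D3(BJ)/def2-SVP in the gas phase raises the barrier, counted from the separated molecules, by 15.5 kcal/mol. That leaves a 30.7 kcal/mol barrier in free energy (harmonic, 1 atm) above the separated molecules at ωB97M-V/def2-TZVP//B3LYP-D3(BJ)/def2-SVP in the gas phase. Treating the low modes differently, I get a 30.9 kcal/mol barrier in free energy (low modes after Grimme, 1 atm) above the separated molecules at ωB97M-V/def2-TZVP//B3LYP-D3(BJ)/def2-SVP in the gas phase. Changing the standard state, the harmonic value is a 28.8 kcal/mol barrier in free energy (harmonic, 1 M) above the separated molecules at ωB97M-V/def2-TZVP//B3LYP-D3(BJ)/def2-SVP in the gas phase. With both changes the step has a 29.0 kcal/mol barrier in free energy (low modes after Grimme, 1 M) above the separated molecules at ωB97M-V/def2-TZVP//B3LYP-D3(BJ)/def2-SVP in the gas phase.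

Last, the same geometries at other levels: the barrier in electronic energy above the separated molecules in the gas phase, always with the saddle point and the minima on both sides as optimised at B3LYP-D3(BJ)/def2-SVP, comes to 8.5 kcal/mol at B3LYP-D3(BJ)/def2-SVP, 8.3 kcal/mol at B3LYP-D3(BJ)/6-31G(d), 10.6 kcal/mol at M06-2X/6-31G(d), 15.3 kcal/mol at M06-2X/def2-TZVP and 15.1 kcal/mol at ωB97M-V/def2-TZVP. Against the geometry's own level, going from B3LYP-D3(BJ)/def2-SVP to B3LYP-D3(BJ)/6-31G(d)//B3LYP-D3(BJ)/def2-SVP, in electronic energy in the gas phase, moves the barrier, counted from the separated molecules, by 0.2 kcal/mol, which counts as about the same. Changing the functional, going from B3LYP-D3(BJ)/def2-SVP to M06-2X/6-31G(d)//B3LYP-D3(BJ)/def2-SVP, in electronic energy in the gas phase, raises the barrier, counted from the separated molecules, by 2.1 kcal/mol. Finally, going from B3LYP-D3(BJ)/def2-SVP to M06-2X/def2-TZVP//B3LYP-D3(BJ)/def2-SVP, in electronic energy in the gas phase, raises the barrier, counted from the separated molecules, by 6.8 kcal/mol.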